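`C[N-:7][N+:6]#[C:2]c1ccccc1.Br[C:1]#[CH:3]`

A methyl group sits on N7 and a phenyl group on C2 of `C[N-:7][N+:6]#[C:2]c1ccccc1`, a chain of three atoms, N7, N6 and C2, whose two ends are the reacting atoms. N7 carries a formal negative charge and the central N6 a formal positive charge; N6 is joined to N7 by a single bond and to C2 by a triple bond. The second molecule, `Br[C:1]#[CH:3]`, is a terminal alkyne of two carbons: C1 bears a bromine, C3 bears a hydrogen, and a triple bond joins them. Two bonds form: C2-C1 joins the carbon end of the chain to the brominated alkyne carbon, and N7-C3 joins its nitrogen end to the alkyne carbon that bears the hydrogen. C2-N6 drops to a double bond, and C1-C3 drops to a double bond; no bond breaks outright. The product `C[n:7]1[n:6][c:2](-c2ccccc2)[c:1](Br)[cH:3]1` contains one new ring of five atoms. There C1 bears the bromine next to the phenyl group on C2, and N7 bears the methyl group next to C3, which bears the hydrogen.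

Of this reaction's class 31 reactions are computed by us and summarised on a card (the numbers of one class's reactions, counted together); each is, as drawn, a 1,3-dipolar cycloaddition of a nitrile imine to an alkyne; all of them pair a nitrile imine with a terminal alkyne; for each the path counted is the one that bonds the substituted carbon of the alkyne to the carbon end of the dipole. A barrier counts from the complex of the two partners; all energies are electronic, at ωB97M-V/def2-TZVP//B3LYP-D3(BJ)/def2-SVP in the gas phase. Eight of ten barriers of the card lie between 9.3 kcal/mol and 14.0 kcal/mol; the median is 12.0 kcal/mol. With each member left out in turn, the median of the others misses its barrier by 1.7 kcal/mol on the mean and comes within two kcal/mol for 65% of them. The other members' median gives this reaction 12.0 kcal/mol. 11.7 kcal/mol is the barrier from this reaction's own calculation. That lies inside the span of the card's middle eight tenths. The estimate is 0.3 kcal/mol too high; this miss is smaller than the card's mean error, 1.7 kcal/mol. At the saddle point, for C2-C1 the card's middle eight tenths run from 2.32 Å to 2.47 Å, the card's estimate is 2.37 Å, the calculated length 2.40 Å; for N7-C3 the card's middle eight tenths run from 2.27 Å to 2.48 Å, the card's estimate is 2.39 Å, the calculated length 2.40 Å.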